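I take the step as drawn: `c1cc(NC(=O)Nc2ccc(cc2)-c2[c:6]([cH:12][c:5]([O:8][C:2](C)(C)[CH:7]=[CH2:10])[cH:9][cH:4]2)C#N)cc(c1Cl)C(F)(F)F>>[CH:7]([CH2:10][C@@H:12]1[C:5](=[O:8])[CH:9]=[CH:4]C(c2ccc(cc2)NC(=O)Nc2cc(C(F)(F)F)c(cc2)Cl)=[C:6]1C#N)=[C:2](C)C`.

The forecaster thought of a concerted shift of six electrons through O8, C5, C12, C10, C7 and C2. Read left to right, the step is the Claisen rearrangement of an allyl aryl ether.

I read the atoms one by one. O8 joins the ring carbon C5 to C2. C2 carries two methyl groups and the vinyl group made of C7 and C10. C12 is a ring carbon with one hydrogen, and it sits between C5 and C6. C6 bears the cyano group. The ring carbon next to C6 carries a further aryl ring, and that ring bears the urea.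

Now I list what changes. C10-C12 forms. C2-O8 breaks. O8-C5 rises to a double bond. C7-C2 becomes double. C10-C7 falls to a single bond. C9-C4 becomes double. In the product C5 is a ketone carbon, and C12 carries a hydrogen and the new chain. I commit to that reading.

Back to the forecaster, and first the height of the barrier. The forecaster reasoned that giving up the intact benzene ring would make this step costly. It reasoned that the two methyl groups on C2 would weaken the carbon-oxygen bond. It expected them to stabilise the character developing at C2. The new trisubstituted alkene at C7-C2 should help as well. The forecaster judged that these effects should bring the barrier down. The cyano group on C6 should change the barrier only slightly. The distant biaryl urea should act mainly as a spectator.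

Then the shape. The forecaster pictured a fairly dissociative transition state. It expected C2-O8 to stretch beyond the same bond in the simple allyl ether. It expected C10-C12 to be long too, since the carbon-carbon bond should form late in so loose a shift. The forecaster expected the two distances to be about equal.

I turn to the calculation now. The source of the structures and energies is the neural network potential OrbMol v2. The zero is the starting minimum, with gas-phase electronic energy.

The energy comes before anything else. The step has a barrier that comes to 32.6 kcal/mol. The blind guess of 31.0 kcal/mol for the barrier lay 1.6 kcal/mol too low. Across the whole step I note an 8.4 kcal/mol reaction energy between the minima at either end. The path started from a single starting conformer.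

Next, the bond that breaks. The reactant has a C2-O8 distance of 1.46 Å at the path's start. The saddle point has a C2-O8 length of 2.16 Å at the saddle. The forecast of 2.38 Å for C2-O8 came out 0.22 Å too long.

I want the bonds around it too. Bond orders are Wiberg's, from GFN2-xTB. The saddle point shows a C2-O8 bond order of 0.24 in the transition structure. Around the oxygen and the chain I read an O8-C5 bond order of 1.47, a C7-C2 bond order of 1.41 and a C10-C7 bond order of 1.48. At the attacked ring carbon the same picture has a C5-C12 bond order of 1.19 and a C6-C12 bond order of 1.22. Deeper in the ring I read a C5-C9 bond order of 1.17 and a C9-C4 bond order of 1.61.

One bond remains, the one that forms. The saddle point gives it a C10-C12 bond order of 0.34. The product has a C10-C12 length of 1.57 Å at the path's end. The saddle point has C10-C12 of length 2.17 Å at the saddle. The guess of 2.42 Å for C10-C12 proved 0.25 Å too long. The potential aims to copy ωB97M-V with def2-TZVPD. A shift fitted to DFT on related steps lowered the energy of the saddle point by three tenths of a kcal/mol.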